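What is this step, bond by bond between its labelled atoms, and what barrier does the calculation give for it? In `CC(C)C[C:3](/[CH:1]=[N:5]/C)=[CH:9]/[O:6][C:4](C)=O>>CC(C)C/[C:3](=[CH:1]/[N:5](C)[C:4](C)=O)[CH:9]=[O:6]`, an acetyl group sits on O6: its carbonyl carbon C4 bears a methyl group and a carbonyl oxygen and is joined to O6 by a single bond. O6 stands on C9, a vinylic carbon that bears one hydrogen and is joined by a double bond to C3. C3 carries an isobutyl group and is also bonded to C1. C1 bears one hydrogen and is joined by a double bond to N5, the imine nitrogen, which carries a methyl group. As drawn, from left to right, this step is a 1,5-shift of an acyl group from oxygen to nitrogen. The reactant holds an enol ester and an imine in one molecule, linked through C3, and neither it nor the product contains a ring. The chain O6, C9, C3, C1, N5 connects the oxygen that holds the acetyl group to the nitrogen that receives it. C4 is the atom that changes partner: the new bond N5-C4 forms and O6-C4 breaks. Along the chain, C1-C3 rises to a double bond and C9-O6 rises to a double bond, while N5-C1 drops to a single bond and C3-C9 drops to a single bond. The isobutyl group and the two methyl groups keep all their bonds. New in the product are an amide at N5, which bears the acetyl group, the methyl group and C1, and an aldehyde at C9, which bears its hydrogen and O6 as the carbonyl oxygen. Gas phase, electronic energies, barriers from the reactant at its lowest located minimum; the geometries come from B3LYP-D3(BJ)/def2-SVP. From B3LYP-D3(BJ)/def2-SVP to B3LYP-D3(BJ)/def2-TZVP this step's barrier goes from 13.4 kcal/mol to 15.3 kcal/mol: by +1.9 kcal/mol. Its class, 96 steps computed alike, has a median of +1.9 kcal/mol for that change, with eight of ten from +0.8 kcal/mol to +2.5 kcal/mol: this step lies inside that span. For a next step of this class computed alike: add the class's median to the barrier at B3LYP-D3(BJ)/def2-SVP and allow for 1.1 kcal/mol: in eight of ten or more of these steps the sum lay that near the barrier at B3LYP-D3(BJ)/def2-TZVP. For this step the sum is 15.3 kcal/mol and the barrier at B3LYP-D3(BJ)/def2-TZVP 15.3 kcal/mol: 0.0 kcal/mol apart, within the allowance; without the median added the miss is 1.9 kcal/mol; this step is one of the 96 steps counted.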